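`C=C/[CH:9]=[N+:1](/C)[CH2-:7].C/[CH:8]=[CH:5]/OC(F)(F)F`

Which way round does this alkene add to the dipole, and what do the endo and exo arrangements do to the barrier?

Start with the ring in which the bonds change. It holds five reacting atoms: C9, N1 and C7 from the dipole `C=C/[CH:9]=[N+:1](/C)[CH2-:7]`, and C5 and C8 from the alkene `C/[CH:8]=[CH:5]/OC(F)(F)F`. In the dipole, C9 carries the vinyl group, N1 carries a methyl group and the formal positive charge, and C7 is the methylene end with the formal negative charge. In the alkene, C5 carries the trifluoromethoxy group and C8 carries a methyl group.

Each end of the dipole must find a carbon of the alkene, and there are two ways to pair them. The drawing `C=C/[CH:9]=[N+:1](/C)[CH2-:7].C/[CH:8]=[CH:5]/OC(F)(F)F>>C=C[C@@H:9]1[N:1](C)[CH2:7][C@@H:8](C)[C@@H:5]1OC(F)(F)F` shows one of them: C9 bonds to C5, and C7 bonds to C8. Paths 3 and 4 form this pair of bonds. Paths 1 and 2 form the other pair, C9-C8 and C7-C5, as in `C=C/[CH:9]=[N+:1](/C)[CH2-:7].C/[CH:8]=[CH:5]/OC(F)(F)F>>C=C[C@@H:9]1[N:1](C)[CH2:7][C@H:5](OC(F)(F)F)[C@H:8]1C`. In each case C9-N1 drops to a single bond, C5-C8 drops to a single bond, and a five-membered ring closes around N1.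

Each pairing then comes in two forms, named with the methyl group on the alkene as the reference group: the transition states of paths 3 and 1 are endo, those of paths 2 and 4 are exo. Path 3 ends at `C=C[C@H]1[C@@H](OC(F)(F)F)[C@H](C)CN1C`, path 1 at `C=C[C@H]1[C@H](C)[C@@H](OC(F)(F)F)CN1C`, path 2 at `C=C[C@H]1[C@@H](C)[C@H](OC(F)(F)F)CN1C` and path 4 at `C=C[C@H]1[C@H](OC(F)(F)F)[C@@H](C)CN1C`.

For each path I will ask the same three things: how far have the forming bonds come, what charge do the two alkene carbons carry, and what barrier does the path have? One convention comes in here: by bond order is meant the Wiberg bond order in the IAO basis, by charge the IAO charge, at B3LYP-D3(BJ)/def2-SVP. As for the position of the saddle points, the transition state is early in all four paths.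

Take path 3, endo, with C9-C5 and C7-C8 forming: the two forming bonds have made 28% of their change in bond order on average at the transition state of path 3. The alkene carbons in this structure show a charge of -0.02 e on C5 and a charge of -0.18 e on C8. Now for the energy. Unless something else is named, barriers are counted from the separated molecules and given in electronic energy, in the gas phase, at ωB97M-V/def2-TZVP//B3LYP-D3(BJ)/def2-SVP. Path 3 has a barrier of 5.4 kcal/mol in electronic energy above the separated molecules at ωB97M-V/def2-TZVP//B3LYP-D3(BJ)/def2-SVP in the gas phase on path 3.

Path 1, also endo, pairs the atoms the other way, with C9-C8 and C7-C5 forming: the two forming bonds have made 27% of their change in bond order on average at the transition state of path 1. Its alkene carbons show a charge of -0.01 e on C5 and a charge of -0.17 e on C8. Path 1 has a barrier of 2.3 kcal/mol in electronic energy above the separated molecules at ωB97M-V/def2-TZVP//B3LYP-D3(BJ)/def2-SVP in the gas phase on path 1.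

Path 2 forms those two bonds as well, now exo: the two forming bonds have made 27% of their change in bond order on average at the transition state of path 2. Its alkene carbons show a charge of 0.01 e on C5 and a charge of -0.18 e on C8. Path 2 has a barrier of 1.9 kcal/mol in electronic energy above the separated molecules at ωB97M-V/def2-TZVP//B3LYP-D3(BJ)/def2-SVP in the gas phase on path 2.

Path 4 goes back to C9-C5 and C7-C8, in the exo form: the two forming bonds have made 27% of their change in bond order on average at the transition state of path 4. Its alkene carbons show a charge of -0.02 e on C5 and a charge of -0.17 e on C8. Path 4 has a barrier of 1.0 kcal/mol in electronic energy above the separated molecules at ωB97M-V/def2-TZVP//B3LYP-D3(BJ)/def2-SVP in the gas phase on path 4.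

Now set the paths side by side. For the two endo paths, the barrier in electronic energy above the separated molecules at ωB97M-V/def2-TZVP//B3LYP-D3(BJ)/def2-SVP in the gas phase on path 1, 2.3 kcal/mol, is lower than that on path 3, 5.4 kcal/mol. Between path 1 and path 4, the barrier in electronic energy above the separated molecules at ωB97M-V/def2-TZVP//B3LYP-D3(BJ)/def2-SVP in the gas phase on path 4, 1.0 kcal/mol, is lower than that on path 1, 2.3 kcal/mol. The highest barrier in electronic energy above the separated molecules at ωB97M-V/def2-TZVP//B3LYP-D3(BJ)/def2-SVP in the gas phase in the series is 5.4 kcal/mol, on path 3, and the series spans a range of 4.4 kcal/mol between the lowest and the highest value of the barrier in electronic energy above the separated molecules at ωB97M-V/def2-TZVP//B3LYP-D3(BJ)/def2-SVP in the gas phase in the series. For the two exo paths, the barrier in electronic energy above the separated molecules at ωB97M-V/def2-TZVP//B3LYP-D3(BJ)/def2-SVP in the gas phase of path 2 and that of path 4 lie 0.9 kcal/mol apart, which counts as about the same. Path 4 and path 2 lie too close to name a winner.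

How evenly do the two forming bonds share out their change at each transition state? In rising order of the synchronicity at the transition state: path 2, 0.75, and path 3, 0.79, about the same; path 1, 0.90, and path 4, 0.90, about the same. And what about the product side? In rising order of the reaction energy in electronic energy between the separate, relaxed molecules of the two sides at ωB97M-V/def2-TZVP//B3LYP-D3(BJ)/def2-SVP in the gas phase: path 1, -71.1 kcal/mol; path 2, -70.0 kcal/mol, and path 4, -69.7 kcal/mol, and path 3, -69.4 kcal/mol, about the same.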